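`FC(F)[C:10]1=[CH:5][C:4](=[O:8])[C:7](=[O:9])[O:3]1`

What happens to the bonds O3-C7 and C7-C4 in `FC(F)[C:10]1=[CH:5][C:4](=[O:8])[C:7](=[O:9])[O:3]1>>FC(F)[C:10]([CH:5]=[C:4]=[O:8])=[O:3].[C-:7]#[O+:9]`?

As drawn, from left to right, this step is a loss of carbon monoxide from a furan-2,3-dione to an alpha-oxoketene.

Both of these bonds break, and no bond forms between atoms that were apart. The reactant `[O:8]=[C:4]1[CH:5]=[C:10](C(F)F)[O:3][C:7]1=[O:9]` is a five-membered ring of O3, C7, C4, C5 and C10. C7 bears O9 as a carbonyl group and is bonded to the ring oxygen O3 and to C4. C4 bears O8 as a ketone carbonyl group and is bonded to C5. C5 carries the one ring hydrogen and is double-bonded to C10, and C10 bears the difluoromethyl group and O3. C7 departs with O9 as carbon monoxide `[C-:7]#[O+:9]`, in which C7-O9 rises to a triple bond. The ring is gone in the open chain `[O:8]=[C:4]=[CH:5][C:10](=[O:3])C(F)F`: O3-C10 rises to a double bond, C5-C10 drops to a single bond, and C4-C5 rises to a double bond. C10 is now a ketone carbon, and C4 is the central carbon of a ketene, double-bonded to both C5 and O8.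

One level throughout, B3LYP-D3(BJ)/def2-SVP, gas phase, geometries and harmonic frequencies included; in this class one molecule passes through the saddle point; each barrier is taken from the reactant at its lowest located minimum.

Vibrations keep half a quantum each even at absolute zero: the zero-point energy; its change on the way to the saddle point goes into the barrier.

This step's barrier: 23.9 kcal/mol in electronic energy, 21.3 kcal/mol with zero-point energy; the correction is -2.6 kcal/mol.

337 steps of the class are counted: their median correction is -2.8 kcal/mol, and four of five run from -3.0 kcal/mol to -2.6 kcal/mol; this step's correction lies at the upper end of that range.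

On a further step of the class take 2.8 kcal/mol off the electronic barrier and keep a margin of 0.2 kcal/mol: that held in at least four of five counted steps.

On this step the rule predicts 21.1 kcal/mol, the calculation finds 21.3 kcal/mol, 0.2 kcal/mol away, inside the margin.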